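Let us begin with what sits around the reacting atoms in the drawing on the board: `O=[C:9]1[C@H:11]2[CH:10]=[C:2](C(F)(F)F)[C@@H:4]([O:5]1)[CH:7]=[C:8]2c1ccccn1>>O=[C:9]=[O:5].FC(F)(F)[c:2]1[cH:10][cH:11][c:8](-c2ccccn2)[cH:7][cH:4]1`. The trifluoromethyl group stands on C2, and C2 is bonded to C4, the ring carbon that carries O5. The pyridyl ring stands on C8, and C8 is bonded to C11, the ring carbon that carries the carbonyl carbon C9. So the bridge of C9 and O5 spans C11 and C4, and each end of it has one substituted alkene carbon as a neighbour. The two bonds that break are C11-C9 and C4-O5. The atoms C9 and O5 end up in carbon dioxide, and the six carbons C2, C4, C7, C8, C10 and C11 end up in a benzene ring.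

As drawn, from left to right, this step is a retro-Diels-Alder loss of carbon dioxide from the bicyclic adduct of a 2-pyrone and an alkyne.

What should we make of this from the structures alone? The forecaster reasoned that the new benzene ring, the relief of the bridge and the stable carbon dioxide should all pull the step forward in electronic energy. The forecaster reasoned that the new ring should already be felt at the transition state. The weaker bond C4-O5 should ease the climb as well. The forecaster thought that the trifluoromethyl and pyridyl groups would both help the ring to flatten.

Before we write any energy on the board, we fix our convention: the level is ωB97M-V/def2-TZVP//B3LYP-D3(BJ)/def2-SVP in the gas phase and the energies are given in electronic energy, unless something else is named; a barrier is counted from the reactant at its lowest located minimum. On that footing the calculation gives a 20.1 kcal/mol barrier in electronic energy above the reactant at its lowest located minimum at ωB97M-V/def2-TZVP//B3LYP-D3(BJ)/def2-SVP in the gas phase. The blind forecast of 25.0 kcal/mol for the barrier in electronic energy above the reactant at its lowest located minimum at ωB97M-V/def2-TZVP//B3LYP-D3(BJ)/def2-SVP in the gas phase was 4.9 kcal/mol too high.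

Now we go through the kinds of energy, one at a time. Zero-point energy is the vibrational energy that every molecule keeps even in its lowest vibrational state. Including it, we write an 18.2 kcal/mol barrier in electronic energy with zero-point energy above the reactant at its lowest located minimum at ωB97M-V/def2-TZVP//B3LYP-D3(BJ)/def2-SVP in the gas phase. Enthalpy comes next, with an 18.4 kcal/mol barrier in enthalpy above the reactant at its lowest located minimum at ωB97M-V/def2-TZVP//B3LYP-D3(BJ)/def2-SVP in the gas phase. Free energy with harmonic modes brings us to a 17.6 kcal/mol barrier in free energy (harmonic, 1 atm) above the reactant at its lowest located minimum at ωB97M-V/def2-TZVP//B3LYP-D3(BJ)/def2-SVP in the gas phase. Treating the low modes after Grimme, we have a 17.9 kcal/mol barrier in free energy (low modes after Grimme, 1 atm) above the reactant at its lowest located minimum at ωB97M-V/def2-TZVP//B3LYP-D3(BJ)/def2-SVP in the gas phase. Changing the standard state, we note a 17.6 kcal/mol barrier in free energy (harmonic, 1 M) above the reactant at its lowest located minimum at ωB97M-V/def2-TZVP//B3LYP-D3(BJ)/def2-SVP in the gas phase for the harmonic treatment and a 17.9 kcal/mol barrier in free energy (low modes after Grimme, 1 M) above the reactant at its lowest located minimum at ωB97M-V/def2-TZVP//B3LYP-D3(BJ)/def2-SVP in the gas phase for the Grimme treatment.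

And where do we start the count? The minimum at the reactant end of the path is a starting point of its own, and from it the calculation has a 19.0 kcal/mol barrier in electronic energy above the minimum at the reactant end of the path at ωB97M-V/def2-TZVP//B3LYP-D3(BJ)/def2-SVP in the gas phase.

Where does the step lead? We write down a reaction energy in electronic energy between the minima at the two ends of the path at ωB97M-V/def2-TZVP//B3LYP-D3(BJ)/def2-SVP in the gas phase that comes to -47.4 kcal/mol. We also note a reaction energy in electronic energy between the minima at the two ends of the path at B3LYP-D3(BJ)/def2-SVP in the gas phase that comes to -52.1 kcal/mol. We finish with a reaction energy in electronic energy between the separate, relaxed molecules of the two sides at ωB97M-V/def2-TZVP//B3LYP-D3(BJ)/def2-SVP in the gas phase that comes to -42.5 kcal/mol. The blind forecast of -52.0 kcal/mol for the reaction energy in electronic energy between the separate, relaxed molecules of the two sides at ωB97M-V/def2-TZVP//B3LYP-D3(BJ)/def2-SVP in the gas phase was 9.5 kcal/mol too low.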